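What happens when this diazo compound meets this alkyne, and how high is the barrier?

Let us read the drawing, beginning with the groups at the reacting atoms: `CC[C:8](C)=[N+:4]=[N-:9].COC[C:5]#[CH:7]>>CC[C@@:8]1(C)[N:4]=[N:9][CH:7]=[C:5]1COC`. The step drawn here, read from left to right, is a 1,3-dipolar cycloaddition of a diazo compound to an alkyne.

The diazo compound is `CC[C:8](C)=[N+:4]=[N-:9]`. Its carbon C8 carries a methyl group and an ethyl group and has no hydrogen. C8 is double-bonded to N4, which bears the formal positive charge, and N4 is double-bonded to the end nitrogen N9, which bears the formal negative charge. The alkyne is `COC[C:5]#[CH:7]`. Its two carbons carry different things: C7 stands at the end of the triple bond and carries one hydrogen, while C5 carries a methoxymethyl group, a methylene joined through oxygen to a methyl group.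

Now the bonds. Two bonds form, and each joins one molecule to the other. C8-C5 is a new bond, from the diazo carbon to the alkyne carbon with the methoxymethyl group. N9-C7 is the other new bond, from the end nitrogen to the alkyne carbon with the hydrogen. C8-N4 drops to a single bond. C5-C7 drops to a double bond. No atom leaves: the product holds every atom of both reactants. At the saddle point the reacting atoms C8, N4, N9, C7 and C5 form a ring of five atoms.

The product is `CC[C@@:8]1(C)[N:4]=[N:9][CH:7]=[C:5]1COC`. New in it is a ring of five atoms that carries no formal charges. C8 now bears four different groups: methyl, ethyl, N4 and C5, and the drawing gives this centre one configuration.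

B3LYP-D3(BJ)/def2-SVP, gas phase, for energies, geometries and harmonic frequencies alike; in this class two molecules meet at the saddle point, and both barriers count from the separated molecules. Vibrations keep half a quantum each even at absolute zero: the zero-point energy; its change on the way to the saddle point goes into the barrier. A correction of +1.0 kcal/mol leads from 8.0 kcal/mol in electronic energy to 9.0 kcal/mol with zero-point energy. Four in five of 227 counted reactions of the class show a correction from +0.5 kcal/mol to +1.2 kcal/mol, median +0.8 kcal/mol. Among these reactions a correction of +0.8 kcal/mol brought the electronic barrier to the one with zero-point energy, within a margin of 0.4 kcal/mol, in at least four cases in five. 8.0 kcal/mol plus 0.8 kcal/mol makes 8.8 kcal/mol; computed: 9.0 kcal/mol; the gap, 0.2 kcal/mol, lies inside the margin.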